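`CS(=O)(=O)[N:1]=[N+:5]=[N-:7].C[C:6](C1CC1)=[CH2:3]`

Five atoms make up the ring in which the bonds change: N1, N5 and N7 of the azide chain, and C3 and C6 of the alkene. The reaction as drawn is `CS(=O)(=O)[N:1]=[N+:5]=[N-:7].C[C:6](C1CC1)=[CH2:3]>>CS(=O)(=O)[N:1]1[N:5]=[N:7][CH2:3][C@@:6]1(C)C1CC1`. The step drawn here, read from left to right, is a 1,3-dipolar cycloaddition of an azide to an alkene.

In `CS(=O)(=O)[N:1]=[N+:5]=[N-:7]` the chain of three nitrogen atoms is joined to sulfur through N1, and the sulfur also carries two oxygen atoms and a methyl group. N5, the central nitrogen, bears a formal positive charge, and the terminal N7 bears a formal negative charge. In `[CH2:3]=[C:6](C)C1CC1` the double bond joins C3, a methylene end, to C6, and C6 also carries a methyl group and a cyclopropyl ring. The product `C[C@@:6]1(C2CC2)[CH2:3][N:7]=[N:5][N:1]1S(C)(=O)=O` holds the new ring: N1 stays on the sulfonyl group, and C6 is bonded to N1, C3, the methyl group and the cyclopropyl ring.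

The drawing calls for two new bonds: N1-C6 forms and N7-C3 forms. N1 ends up joined to sulfur, N5 and C6, and C3 ends up joined to N7 and C6. In the same step, N1-N5 drops to a single bond and C6-C3 drops to a single bond. The cyclopropyl ring and the sulfonyl group are drawn alike on both sides of the arrow. The drawing leaves open the height of the climb and the place of its summit on the path.

Unless something else is named, barriers are counted from the complex of the two partners and given in electronic energy, in the gas phase, at B3LYP-D3(BJ)/def2-SVP. Bond orders are Wiberg bond orders in the IAO basis. The two pairs of atoms to look at are N1 with C6 and N7 with C3. 4% into the stretch of the path in which the bonds change, the electronic energy at B3LYP-D3(BJ)/def2-SVP in the gas phase stands at 12.2 kcal/mol above the complex of the two partners; N1-C6 is 2.51 Å long (bond order 0.05), N7-C3 is 2.61 Å long (0.07).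

Where along this stretch does the transition state lie? The transition state lies at 37% of the stretch of the path in which the bonds change. How high does it stand? The calculation gives a barrier of 17.8 kcal/mol at B3LYP-D3(BJ)/def2-SVP in the gas phase, in electronic energy, above the complex of the two partners. A second level gives a barrier of 22.2 kcal/mol at ωB97M-V/def2-TZVP//B3LYP-D3(BJ)/def2-SVP in the gas phase, in electronic energy, above the complex of the two partners. How far have the bond changes come at that saddle point? Judged by how far the bond changes have come at the transition state, 30% on average (under 40% early, over 60% late), the transition state is early; the per cent of the stretch says where it lies on the way, which is another measure. Along the path the bonds change in one stage.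

Beyond the summit, the atoms to look at are again N1 and C6, and N7 and C3. 49% into the stretch of the path in which the bonds change, the electronic energy at B3LYP-D3(BJ)/def2-SVP in the gas phase stands at 16.6 kcal/mol above the complex of the two partners; N1-C6 is 2.17 Å long (bond order 0.32), N7-C3 is 1.98 Å long (0.54). At 49% of that stretch the path is not yet at its end: the energy there lies 37.4 kcal/mol above the minimum at the product end of the path. The step has a reaction energy of -20.8 kcal/mol at B3LYP-D3(BJ)/def2-SVP in the gas phase, in electronic energy, between the minima at the two ends of the path.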